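`C[O:4][CH2:8][C:5]#[CH:3]`

The ring where the bonds change exists at the saddle point and has four atoms: O4, C8, C5 and C3, closing back on O4. The step as drawn: `C[O:4][CH2:8][C:5]#[CH:3]>>C[O:4][CH:3]=[C:5]=[CH2:8]`. In this step, as in every member of its class, a carbon-oxygen bond forms, a carbon-oxygen bond breaks, a carbon-carbon single bond becomes a double bond and a carbon-carbon triple bond becomes a double bond; the members are steps that start from one molecule, all from two public data sets and recomputed here. The sorting looks at the changing bonds and at which of them share an atom, at nothing beyond in the molecule; the members hold up to 8 non-hydrogen atoms.

Reactant: a small ether that carries a terminal alkyne. O4 has a methyl group on one side and the methylene carbon C8 on the other. C8 bears two hydrogens and is joined by a single bond to C5. C5 bears no hydrogen and is triple-bonded to C3, the alkyne end, which bears one hydrogen. In this one step O4-C8 breaks and O4-C3 forms as a new bond. C5-C3 drops to a double bond, and C8-C5 rises to a double bond. The product is methoxyallene. New in it are the two double bonds that meet at C5, with C3 now bearing O4 beside its hydrogen and C8 now a methylene end bonded to carbon alone.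

In this class one molecule passes through the saddle point; its barriers here are measured from the minimum at the reactant end of the path, at B3LYP-D3(BJ)/def2-SVP, gas phase, on that level's own geometries and harmonic frequencies. The zero-point energy is the vibrational energy left at absolute zero; the saddle point's share less the starting point's is added to the electronic barrier. For this step the calculation gives 67.4 kcal/mol in electronic energy and 65.7 kcal/mol with zero-point energy: its correction is -1.7 kcal/mol. Four in five of 33 counted steps of the class show a correction from -2.1 kcal/mol to -1.5 kcal/mol, median -1.7 kcal/mol; this step's correction lies inside that range. On a further step of the class take 1.7 kcal/mol off the electronic barrier and keep a margin of 0.4 kcal/mol: that held in at least four of five counted steps. Applied here the rule yields 65.7 kcal/mol, the calculation 65.7 kcal/mol; that leaves 0.0 kcal/mol, which is inside the margin.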